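`C[C:8]1=[C:4](Oc2ccccc2)[CH2:6]O[CH2:5]1>>C[c:8]1[c:4](Oc2ccccc2)[cH:6]o[cH:5]1.[H][H]`

`C[C:8]1=[C:4](c2ccccc2F)[CH2:6]O[CH2:5]1>>C[c:8]1[c:4](-c2ccccc2F)[cH:6]o[cH:5]1.[H][H]`

Taken from left to right as drawn, the one reaction is a loss of dihydrogen from a five-membered ring (a 1,4-elimination across the ring) and so is the other.

Both the phenoxy member and the 2-fluorophenyl member are built on a five-membered ring of four carbons and one oxygen, with a methyl group on C8. On each left-hand side stands a single molecule: that ring, with C4-C8 drawn as a double bond and the ring oxygen between the two saturated carbons C5 and C6. On each right-hand side stand two molecules: a furan ring and dihydrogen. The change of bonds is the same for both members. H6-C6 and C5-H5 break, and H6-H5 is the new bond. With the furan ring written in its alternating form, C6-C4 and C8-C5 rise to double bonds, and C4-C8 drops to a single bond. One group is changed. The phenoxy member has a phenoxy group, attached through its oxygen, and the 2-fluorophenyl member has a 2-fluorophenyl group, attached through a ring carbon with the fluorine on the neighbouring ring position. On both sides of both reactions this group stands on C4, an atom whose bonds change. C4 is next to C6, which bears H6 on the left, and two bonds from C5, which bears H5.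

Neither the level nor the medium changes: each number is a reaction energy at B3LYP-D3(BJ)/def2-SVP in the gas phase; two reaction energies within 1.0 kcal/mol of each other are too close to call; otherwise the more negative one is named as the lower; the structures of reactants and products were optimised once, at B3LYP-D3(BJ)/def2-SVP, and their harmonic frequencies come from that level too; either member's reaction energy is a difference between the separate, relaxed molecules of the two sides: right-hand side less left-hand side; free energy is meant at 298.15 K, with each molecule as an ideal gas at 1 atm; one molecule ends as two in both reactions: translation and rotation are gained at the cost of vibration, a gain of entropy that the free energy counts and the electronic energy does not.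

The reaction energies in electronic energy are 15.5 kcal/mol (the phenoxy member) and 14.2 kcal/mol (the 2-fluorophenyl member); the 2-fluorophenyl member's reaction energy is the lower of the two, by 1.3 kcal/mol.

In free energy the phenoxy member shows a reaction energy of 1.5 kcal/mol, the 2-fluorophenyl member one of 0.1 kcal/mol; the two differ by 1.4 kcal/mol, with the 2-fluorophenyl member the lower.

Run the 2-fluorophenyl member's reaction forwards and the phenoxy member's backwards, on paper: the energy of that exchange is the 2-fluorophenyl member's reaction energy less the phenoxy member's.

Between electronic energy and free energy the shifts in reaction energy are -14.0 kcal/mol for the phenoxy member, -14.1 kcal/mol for the 2-fluorophenyl member; the difference reads -1.3 kcal/mol in electronic energy and -1.4 kcal/mol in free energy and so changes by 0.1 kcal/mol.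

From 178 reactions of this class 213 pairs were formed and counted: the median shift of a reaction energy is 14.7 kcal/mol in size, the median change of a difference 0.2 kcal/mol; eight in ten differences change by 0.4 kcal/mol or less; a lower member is named in electronic energy in 88 pairs; in free energy that member stays lower in 74, gives way in none, and the call is too close in 14; this pair is part of that count.

Given a further pair from this class, no correction is applied: the difference in electronic energy is taken over in free energy, and eight times out of ten that misses by 0.4 kcal/mol or less; of the 88 ranked pairs the ranking survives in 74; single reaction energies are shifted at least twice as much, 14.7 kcal/mol against 0.2 kcal/mol in the median; agreement between the two settings is counted; the accuracy of the harmonic treatment is a separate matter.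

Held against that rule, this pair's difference changes by 0.1 kcal/mol, within the rule's 0.4 kcal/mol; the 2-fluorophenyl member stays the lower member, in electronic energy and in free energy.

How often such an estimate holds was counted on some computed cases of the class; for further cases it may hold less often.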